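Start with what you can read off the drawing: `COC(=O)[C:3](C(=O)OC)([CH3:7])[Se@:5](C)=[O:6]>>COC(=O)[C:3](C(=O)OC)=[CH2:7].C[Se:5][OH:6]`. What sits on C3? Two ester groups, the methyl carbon C7 and the selenium atom Se5. And on Se5? A methyl group and a double bond to O6, the oxygen of the selenoxide. H7 is one of the three hydrogens on C7, and C7 stands next to C3.

As drawn, from left to right, this step is a selenoxide syn elimination.

Which bonds have to change? The C3-Se5 bond breaks, which takes selenium off the carbon that holds the two ester groups. The H7-C7 bond breaks as well, and H7 finds its new partner in O6: H7-O6 is the new bond. Which atoms take part? H7, C7, C3, Se5 and O6; at the saddle point these reacting atoms form a ring of five atoms.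

What do you get? Two molecules. In the first, C7-C3 rises to a double bond, with a methylene end at C7 and the two ester groups on C3. In the second, Se5-O6 drops to a single bond, and Se5 bears its methyl group and a hydroxyl group.

Counted from the reactant at its lowest located minimum: electronic energies, gas phase, geometries from B3LYP-D3(BJ)/def2-SVP throughout. From B3LYP-D3(BJ)/def2-SVP to ωB97M-V/def2-TZVP this step's barrier goes from 12.9 kcal/mol to 22.6 kcal/mol: by +9.7 kcal/mol. Over 151 steps of the class, computed alike, that change has a median of +7.8 kcal/mol; its middle eight tenths run from +6.2 kcal/mol to +9.4 kcal/mol: this step lies over the upper end of that span. Take the barrier at B3LYP-D3(BJ)/def2-SVP of a next step computed alike and add the median of its class; the barrier at ωB97M-V/def2-TZVP should lie within 1.6 kcal/mol of that: it held in eight of ten or more of these steps. By themselves this step's two barriers differ by 9.7 kcal/mol; with the median added the sum reads 20.7 kcal/mol and misses by 1.9 kcal/mol: outside the allowance. The 151 steps counted include this step.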